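The step is `C/[C:6](=[C:4](\N)[C:5](=O)O)[NH2:8]>>C[C:6]#[C:4]N.O=[C:5](O)[NH2:8]`, and an amino group sits on each carbon of its alkene, with a carboxylic acid group next to the double bond on one of them. The class of this step gathers steps that start from one molecule, drawn from a public data set and recomputed at one level, in each of which, as here, a carbon-nitrogen bond forms, a carbon-carbon bond breaks, a carbon-nitrogen bond breaks and a carbon-carbon double bond becomes a triple bond. For the class it counts which bonds change and which of them share an atom, nothing else in the molecule; no member has more than 10 non-hydrogen atoms. The reactant is one molecule in which C4 and C6 are joined by a double bond. C4 bears an unlabelled amino group and the carboxylic acid carbon C5, which carries a carbonyl oxygen and a hydroxyl group; C6 bears the amino nitrogen N8 and a methyl group. The double bond is drawn with the methyl group cis to the amino group on C4, which puts N8 and C5 on one side of it. Two single bonds break, C6-N8 and C5-C4. At the saddle point the reacting atoms C4, C5, N8 and C6 form a ring of four atoms. C4-C6 rises to a triple bond in the alkyne `C[C:6]#[C:4]N`, where C6 bears the methyl group and C4 the amino group. C5-N8 forms in the second product, carbamic acid `[NH2:8][C:5](=O)O`, where C5 bears N8 beside its carbonyl oxygen and hydroxyl group. B3LYP-D3(BJ)/def2-SVP, gas phase, for energies, geometries and harmonic frequencies alike; in this class one molecule passes through the saddle point, and both barriers count from the minimum at the reactant end of the path. To the electronic barrier is added the change in zero-point energy, the energy that a molecule's vibrations keep even at absolute zero. The electronic barrier of this step, 87.5 kcal/mol, becomes 84.8 kcal/mol with zero-point energy: the correction amounts to -2.7 kcal/mol. In the 50 steps counted for this class the median correction is -2.8 kcal/mol, four in five from -3.8 kcal/mol to -2.2 kcal/mol; this step's correction lies inside that range. With only the electronic barrier of a further step in hand: take off 2.8 kcal/mol, keep 1.0 kcal/mol as margin; at least four of five counted steps lay inside. Here: 87.5 kcal/mol less 2.8 kcal/mol leaves 84.7 kcal/mol, against 84.8 kcal/mol computed: 0.1 kcal/mol apart, inside the margin.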